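Begin with the groups as drawn in `CO[c:9]1[cH:7][cH:1]o[cH:6]1.CCC[CH:4]=[O:2]>>CCC[C@@H:4]1[C@H:1]2O[C@H:6]([C:9](OC)=[CH:7]2)[O:2]1`. A methoxy group sits on C9, and C9 is bonded to C6, one of the two ring carbons beside the furan oxygen. The other such carbon, C1, carries only hydrogen and has C7 as its neighbour. The aldehyde carbon C4 carries a propyl chain and is double-bonded to O2.

Which bonds must change? C1-C4 forms and C6-O2 forms, so two new bonds join the partners. C4-O2 drops to a single bond, as do C1-C7 and C9-C6, while C7-C9 rises to a double bond. The furan oxygen stays bonded to C1 and C6 and becomes a one-atom bridge. At the endo transition state, with propyl as the reference group, the reacting atoms form a ring of six atoms.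

The step drawn here, read from left to right, is a hetero-Diels-Alder reaction of a diene with a heterodienophile.

How high should the barrier be? From the structures alone the forecaster reasoned that the methoxy group would raise the occupied orbitals of the furan and make it a better electron donor. It reasoned that this would lower the barrier against a bare furan. The aldehyde should keep the orbital gap fairly large, since it has no electron-withdrawing activation. The forecaster judged a carbonyl group an intrinsically poorer dienophile than an alkene.

And the balance of the whole step? The forecaster argued that trading two pi bonds for two sigma bonds should pay. The furan ring would have to surrender its stabilisation, and the forecaster expected the bicyclic product to carry a further cost. It expected a downhill step on balance, with a carbonyl partner gaining less than other partners.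

Which barrier is meant, though? Here, unless something else is named, an energy here is an electronic energy at ωB97M-V/def2-TZVP on geometries from B3LYP-D3(BJ)/def2-SVP in the gas phase and a barrier is counted from the separated molecules. How high is the saddle point on that count? The calculation finds a 26.3 kcal/mol barrier above the separated molecules, in electronic energy at ωB97M-V/def2-TZVP//B3LYP-D3(BJ)/def2-SVP in the gas phase. The blind forecast of 23.0 kcal/mol for the barrier in electronic energy above the separated molecules at ωB97M-V/def2-TZVP//B3LYP-D3(BJ)/def2-SVP in the gas phase proved 3.3 kcal/mol too low.

Can the vibrations of the molecules be left aside? Zero-point energy is the vibrational energy that a molecule keeps even in its lowest state. Counting it yields a 28.2 kcal/mol barrier above the separated molecules, in electronic energy with zero-point energy at ωB97M-V/def2-TZVP//B3LYP-D3(BJ)/def2-SVP in the gas phase. What about heat content? Enthalpy brings a 27.3 kcal/mol barrier above the separated molecules, in enthalpy at ωB97M-V/def2-TZVP//B3LYP-D3(BJ)/def2-SVP in the gas phase. Free energy is the next question, and its harmonic treatment yields a 41.4 kcal/mol barrier above the separated molecules, in free energy (harmonic, 1 atm) at ωB97M-V/def2-TZVP//B3LYP-D3(BJ)/def2-SVP in the gas phase. Does the handling of the low modes matter? Their treatment after Grimme brings a 42.0 kcal/mol barrier above the separated molecules, in free energy (low modes after Grimme, 1 atm) at ωB97M-V/def2-TZVP//B3LYP-D3(BJ)/def2-SVP in the gas phase. And the standard state? The harmonic treatment then gives a 39.5 kcal/mol barrier above the separated molecules, in free energy (harmonic, 1 M) at ωB97M-V/def2-TZVP//B3LYP-D3(BJ)/def2-SVP in the gas phase. The Grimme treatment of the low modes comes to a 40.1 kcal/mol barrier above the separated molecules, in free energy (low modes after Grimme, 1 M) at ωB97M-V/def2-TZVP//B3LYP-D3(BJ)/def2-SVP in the gas phase.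

Where does the step lead? The step has a reaction energy of -3.1 kcal/mol between the separate, relaxed molecules of the two sides, in electronic energy at ωB97M-V/def2-TZVP//B3LYP-D3(BJ)/def2-SVP in the gas phase. The blind forecast of -9.0 kcal/mol for the reaction energy in electronic energy between the separate, relaxed molecules of the two sides at ωB97M-V/def2-TZVP//B3LYP-D3(BJ)/def2-SVP in the gas phase proved 5.9 kcal/mol too low. The path has a reaction energy of 5.9 kcal/mol between the minima at the two ends of the path, in electronic energy at ωB97M-V/def2-TZVP//B3LYP-D3(BJ)/def2-SVP in the gas phase. The same path also shows a reaction energy of 11.7 kcal/mol between the minima at the two ends of the path, in electronic energy at B3LYP-D3(BJ)/def2-SVP in the gas phase.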